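Take this reaction, `CC(C)O[C:2]1=[CH:7][CH2:5][CH2:3]1>>CC(C)O[C:2]([CH:7]=[CH2:5])=[CH2:3]`, and start with what sits on the labelled atoms. C2 carries the isopropoxy group through its oxygen, and on the far side of that oxygen you find a carbon bearing two methyl groups. Next to C2, joined by the double bond, stands C7, which bears one hydrogen. C3 and C5 are methylene groups with two hydrogens each. C3 sits on C2, the carbon with the oxygen, and C5 sits on C7.

What ring do you have here? Follow it round: C2, C7, C5, C3 and back to C2. That is a four-membered ring of carbons, so the reactant `CC(C)OC1=CCC1` is a cyclobutene with an isopropoxy group on one of its two alkene carbons.

Now look at the other side. The product `[CH2:5]=[CH:7][C:2](=[CH2:3])OC(C)C` has no ring at all. It is a diene, a chain of four carbons with the isopropoxy group still on C2.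

Which bond has to go? C5 and C3 are bonded in the reactant and unbonded in the product, so C5-C3 breaks. It is the ring bond opposite the double bond. Nothing new forms, and you can check that by counting: one bond breaks and none forms between the two drawings.

What happens to the rest? Count the double bonds, one in the reactant and two in the product. C5-C7 rises to a double bond, and C2-C3 rises to a double bond. C7-C2 drops to a single bond. C3 and C5 become the two methylene ends of the chain, and the oxygen stays on C2 throughout.

So how high is the saddle point between these two structures?

Each number in a solvent rests on single points at the gas-phase geometries, in electronic energy at B3LYP-D3(BJ)/def2-SVP, and is set against the gas phase; the barrier is counted from the minimum at the reactant end of the path; up to 0.5 kcal/mol counts as about the same. The calculation finds a barrier of 35.8 kcal/mol in the gas phase for this ring opening. The conductor-like model raises the barrier by 0.1 kcal/mol in acetonitrile and leaves it unchanged to the tenth of a kcal/mol in toluene: both count as about the same as in the gas phase. SMD raises the barrier by 1.0 kcal/mol in acetonitrile and raises it by 1.0 kcal/mol in toluene. Between the conductor-like model and SMD the barrier differs most for toluene: by 1.0 kcal/mol, SMD's being the higher. Charges are IAO charges. The labelled atoms are the ring carbons C2, C7, C5 and C3 of the cyclobutene as drawn: at them C5-C3 breaks, C5-C7 and C2-C3 rise to double bonds, and C7-C2 drops to a single bond. The labelled atoms bear about as much charge, whatever its sign, at the transition state as at the reactant end of the path. Take 100 steps computed alike whose labelled atoms bear about as much charge, signs aside, at the transition state: acetonitrile in the conductor-like model lowers the barrier in 48 of them, leaves it about the same in 35 and raises it in 17; this step is among the 35 with about the same barrier; in SMD acetonitrile raises this step's barrier.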